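On the board we put the first reaction, `N[C:4](O)=[O:14].O[C:11]1([OH:1])C[CH2:10]1>>N[C:4](O)([OH:14])[CH2:10]C[C:11](O)=[O:1]`, and beside it the second reaction, `C[C:7](=O)[OH:5].N[CH:9]=[O:2]>>C[C:7](=O)[O:2][C@@H:9](N)[OH:5]`. Let us take the drawings one at a time and read them atom by atom.

The first reaction starts from carbamic acid and a cyclopropane that carries two hydroxyl groups on one ring carbon. In the carbamic acid, C4 bears the amino group, a hydroxyl group and the doubly bonded O14. In the ring, C11 is the carbon with both hydroxyl groups, and O1 with its hydrogen H1 is one of them. C10 is a ring methylene bonded to C11, and an unlabelled methylene completes the ring of three carbons.

Now the changes. C10-C11 breaks, and the ring opens. C4-C10 forms, joining the ring methylene to the carbon of the carbamic acid. O1-H1 breaks and O14-H1 forms, which passes H1 from one oxygen to the other. C11-O1 rises to a double bond, and C4-O14 drops to a single bond. At the saddle point the reacting atoms form a ring of six atoms, and we can walk round it: C4, O14, H1, O1, C11, C10, and back to C4. Every link of that walk is one of the bonds that change.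

What stands at the end that was not there at the start? An open chain of four carbons, with C4 at one end and C11 at the other. C4 now bears the amino group and two hydroxyl groups, and C11 has become the carbon of a carboxylic acid group. The carbon-oxygen double bond has gone from C4, and a new one stands at C11.

The level is ωB97M-V/def2-TZVP on geometries from B3LYP-D3(BJ)/def2-SVP in the gas phase throughout; each barrier is counted from the separated molecules. Zero-point and thermal terms come from a frequency calculation at B3LYP-D3(BJ)/def2-SVP, at 298.15 K. From electronic energy to free energy, the first reaction's barrier in kcal/mol reads 44.6 (electronic energy), 43.6 (zero-point energy added), 43.1 (enthalpy), 55.4 (free energy, harmonic, 1 atm), 53.9 (free energy, low modes after Grimme, 1 M).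

Next on the board are acetic acid and formamide, the second reaction. In the acetic acid, C7 bears a methyl group, a doubly bonded oxygen that carries no label, and the hydroxyl oxygen O5. In the formamide, C9 bears the amino group, one hydrogen and the doubly bonded O2.

Four things change here. O5-C9 forms, and C7-O2 forms. C7-O5 breaks. C9-O2 drops to a single bond. The hydrogen on O5 stays on O5, and the hydrogen on C9 stays on C9. At the saddle point the reacting atoms form a ring of four atoms, and the walk round it is C7, O5, C9, O2, and back to C7. Here too every link is a bond that changes.

At the end, the acetyl group that stood on O5 stands on O2. C7 keeps its methyl group and its doubly bonded oxygen, and now heads an ester group. C9 has become a carbon with four different groups: its hydrogen, the amino group, the hydroxyl group of O5, and the ester oxygen O2.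

The barrier of the second reaction, kind by kind, in kcal/mol: 47.0 (electronic energy), 48.0 (with zero-point energy), 47.0 (enthalpy), 60.5 (free energy, harmonic, 1 atm), 58.7 (free energy, low modes after Grimme, 1 M). Moving the standard state from 1 atm to 1 M lowers both free-energy barriers by 1.9 kcal/mol at 298.15 K (RT ln 24.46): in each reaction two molecules become one saddle point. The low modes' treatment after Grimme moves the first reaction's barrier by about +0.4 and the second's by about +0.2 kcal/mol in the last step, apart from the standard state.

Let us go back to the two drawings and read across them. In each, a carbonyl carbon that bears an amino group ends with four single bonds, still carrying its amino group. In each, the new bond to that carbon comes from the other molecule: from a ring carbon in the first reaction, from a hydroxyl oxygen in the second reaction. The first reaction opens a ring of three carbons, and the second reaction has no ring in any drawn molecule. The first reaction forms one carbon-carbon bond and breaks another, while in the second reaction every bond that forms or breaks joins carbon to oxygen. A hydrogen passes between atoms in the first reaction, and the hydrogens of the second reaction stay where they are drawn. The drawings differ in much else as well, down to the methyl group on the acid of the second reaction.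

Reading the two drawings next to each other, we note that one or more of the bonds that form or break in the first reaction end at a hydrogen atom, in the second reaction none does; both start from two molecules and end as one; the two are paired because their electronic barriers lie within 5.0 kcal/mol, their heavy atoms within three, they share no molecule and are not of one class. In electronic energy the second reaction's barrier is the higher by 2.4 kcal/mol, in free energy (low modes after Grimme, 1 M) by 4.8 kcal/mol: the gap has grown by 2.4 kcal/mol. Step by step, the first reaction's barrier less the second's changes by -2.0 with zero-point energy, by +0.5 on the way to enthalpy, by -1.2 on the way to free energy and by +0.3 kcal/mol in the last step; a plus raises the first reaction's barrier against the second's. No other step moves the gap as far as zero-point energy does; in 57 of every 100 pairs of this kind (a hydrogen at the changing bonds in one reaction alone; both from two molecules to one) chosen as this one is, computed alike, in which one step leads at all, the same step leads. With zero-point energy the first reaction's barrier changes by -1.0 and the second reaction's by +1.0 kcal/mol: the lower step is the first reaction's. O1-H1 sits in one of the hydroxyl groups on the ring carbon C11, and its hydrogen H1 ends on O14. As drawn, the first reaction starts with nine bonds to hydrogen, the second with seven. The first reaction has nine modes above 2,500 cm-1 in the two separate molecules and eight at the saddle point; the second has seven and seven; in both the first count equals the number of bonds to hydrogen atoms; O1-H1, the one bond to hydrogen that breaks in the first reaction, stands beside one such mode that is missing at its saddle point; the second reaction has no bond to hydrogen that breaks and keeps every such mode. The modes above 2,500 cm-1 move the first reaction's barrier by -6.3 and the second's by +0.3 kcal/mol: the first reaction's part is the lower; all other modes together move the first's by +5.3 and the second's by +0.7 kcal/mol. As in 67 of 100 pairs of this kind, the reaction with a hydrogen among the atoms whose bonds form or break has the lower zero-point step; this share is counted over all pairs of the kind, and asks only which zero-point step is the lower. The modes above 2,500 cm-1 are the stretches of the bonds to hydrogen; in the first reaction the hydrogen whose bond breaks has no such stretch at the saddle point, and that stretch's zero-point energy comes off the barrier; all other modes together close again 4.6 kcal/mol of the gap of 6.6 kcal/mol that the modes above 2,500 cm-1 put between the two zero-point steps.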